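`F[C:9]F.C[C:2](C)=[CH2:4]`

Two fluorine atoms sit on C9 of difluorocarbene, `F[C:9]F`, and that carbon carries no other substituent. The alkene partner, isobutene, `C[C:2](C)=[CH2:4]`, has two methyl groups on C2 and two hydrogens on C4, its methylene end. The whole step is drawn as `F[C:9]F.C[C:2](C)=[CH2:4]>>C[C:2]1(C)[C:9](F)(F)[CH2:4]1`. As drawn, from left to right, this step is an addition of a singlet carbene to an alkene (cyclopropanation). The two reactant molecules become one product molecule, `C[C:2]1(C)[C:9](F)(F)[CH2:4]1`, a cyclopropane with a ring of three carbon atoms. C9-C4 and C9-C2 are the new bonds. C4-C2, a double bond on the reactant side, drops to a single bond. C9, with two neighbours on the reactant side, has four on the product side: two fluorines and two ring carbons. C2 has four carbon neighbours on the product side: two methyl carbons, C4 and C9. No atom on either side bears a formal charge. A reaction energy is the difference between the separate, relaxed molecules of the two sides; both levels are run on one set of geometries, from B3LYP-D3(BJ)/def2-SVP; the comparison is of electronic energies in the gas phase. At B3LYP-D3(BJ)/def2-SVP this step's reaction energy is -55.5 kcal/mol; at ωB97M-V/def2-TZVP it is -50.1 kcal/mol, a shift of +5.4 kcal/mol. Among the 134 steps counted for this class, shifts run from +3.1 kcal/mol to +5.7 kcal/mol in eight cases of ten, with a median of +5.1 kcal/mol; this step is among those counted and lies inside that span. For a further step in this class, the estimate of the reaction energy at ωB97M-V/def2-TZVP is the value at B3LYP-D3(BJ)/def2-SVP plus 5.1 kcal/mol, allowing 2.0 kcal/mol, as far as that span reaches from the median; the margin is on the shift between the two levels alone, not on how accurate either level is. Applied to this step, the rule turns -55.5 kcal/mol into -50.4 kcal/mol (plus 5.1 kcal/mol); the value computed at ωB97M-V/def2-TZVP is -50.1 kcal/mol, 0.3 kcal/mol away, inside the margin.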